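The bonds to make and break, named by their atom labels, come straight from this drawing: `C[C:4](C)=[C:9]=O.C[C:8]#[C:6]C#N>>C[C:4]1(C)[C:9](=O)[C:8](C)=[C:6]1C#N`. As drawn, from left to right, this step is a [2+2] cycloaddition of a ketene with an alkyne to a cyclobutenone. The left side holds two molecules. One is the ketene, in which C4 is double-bonded to C9 and C9 is double-bonded to the oxygen. C4 carries two methyl groups, and C9 bears nothing beyond C4 and the oxygen. The other molecule is the alkyne, with a triple bond between C8 and C6. C8 carries a methyl group and C6 carries a cyano group. The right side holds one molecule, the cyclobutenone, whose four-membered ring is made up of C4, C9, C8 and C6. Two bonds are new on that side. C4-C6 joins the ketene carbon bearing the two methyl groups to the alkyne carbon bearing the cyano group. C9-C8 joins the carbonyl carbon to the alkyne carbon bearing the methyl group. No atom leaves either molecule, and no bond is gone outright. C4-C9 drops to a single bond. C8-C6, triple on the left, is drawn as a double bond on the right. C4 now has four carbon neighbours: its two methyl groups, C9 and C6. By reaction energy is meant the difference between the separate, relaxed molecules of the two sides; the comparison is of electronic energies in the gas phase; only the level of the energy changes: the geometries are those of B3LYP-D3(BJ)/def2-SVP. This step's reaction energy reads -36.9 kcal/mol at B3LYP/def2-SVP and -43.6 kcal/mol at B3LYP-D3(BJ)/def2-SVP: the reaction energy shifts by -6.7 kcal/mol. Over 76 counted steps of this class, the same change of level shifts the reaction energy by -5.5 kcal/mol in the median, by -7.5 kcal/mol to -4.1 kcal/mol in eight of ten; this step, one of those counted, lies inside that span. On a further step of the class, the class's rule gives its reaction energy at B3LYP-D3(BJ)/def2-SVP as the one at B3LYP/def2-SVP less 5.5 kcal/mol, with a margin of 2.0 kcal/mol, as far as that span reaches from the median; what the margin covers is the shift's spread among the counted steps, not the error of either level. This step by the rule: -36.9 kcal/mol less 5.5 kcal/mol comes to -42.4 kcal/mol, against -43.6 kcal/mol at B3LYP-D3(BJ)/def2-SVP; the difference, 1.2 kcal/mol, is inside the margin.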